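`C[C:1](=[O:7])[C:5](C(F)(F)F)=[C:3]=[O:8].[CH2:6]=[O:10]>>C[C:1]1=[C:5](C(F)(F)F)[C:3](=[O:8])[O:10][CH2:6][O:7]1`

`C[C:1](=[O:7])[C:5](C(F)(F)F)=[C:3]=[O:8].C[CH:6]=[O:10]>>C[C:1]1=[C:5](C(F)(F)F)[C:3](=[O:8])[O:10][C@H:6](C)[O:7]1`

The two reactions shown share their class: either one, taken from left to right as drawn, is a [4+2] cycloaddition of an alpha-oxoketene with a carbonyl compound to a 1,3-dioxin-4-one.

Same molecule on the left in both: the alpha-oxoketene, where C1 carries O7 as a ketone carbonyl, C5 is joined to C1 and carries the trifluoromethyl group, and C5 is double-bonded to C3, which is double-bonded to O8. Beside it on the left stands a single carbonyl compound, with C6 double-bonded to O10. On the right of each reaction stands one molecule, a six-membered ring running C1, C5, C3, O10, C6, O7. Two bonds are new on the right, in the hydrogen member and the methyl member alike: O7-C6 forms, and C3-O10 forms. No link between two atoms is gone outright. O7-C1 drops to a single bond. C5-C3 drops to a single bond. C6-O10 drops to a single bond. C1-C5 rises to a double bond. The one change of group is on C6. In the hydrogen member, C6 carries two hydrogens; in the methyl member, a methyl group stands in place of one of them. That group sits directly on an atom whose bonds change, on both sides: on the carbonyl carbon on the left, and on the right on the ring carbon bonded to O7 and O10.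

The same structures, those optimised in the gas phase, are used in both media; neither the kind of energy nor the level changes: each number is an electronic reaction energy at B3LYP-D3(BJ)/def2-SVP; one definition serves both members: right-hand side less left-hand side, taken between the separate, relaxed molecules of the two sides; which member has the lower, that is the more negative, reaction energy is said only for differences above 1.0 kcal/mol.

For the reaction energy in the gas phase the calculation returns -36.0 kcal/mol for the hydrogen member and -33.9 kcal/mol for the methyl member; the hydrogen member's reaction energy is the lower of the two, by 2.1 kcal/mol.

In a conductor-like polarizable continuum model of toluene the reaction energy of the hydrogen member is -36.6 kcal/mol and that of the methyl member -34.0 kcal/mol: the hydrogen member is lower in reaction energy by 2.6 kcal/mol.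

The methyl member's reaction energy less the hydrogen member's equals the energy of an exchange on paper, in which the methyl member's reaction runs forwards and the hydrogen member's backwards.

The step from the gas phase to the conductor-like model of toluene changes the reaction energy of the hydrogen member by -0.6 kcal/mol and that of the methyl member by -0.1 kcal/mol; the difference between the two changes by 0.5 kcal/mol, from +2.1 kcal/mol to +2.6 kcal/mol.

For this class the count runs over 824 pairs, which draw on 468 reactions: by size, reaction energies shift by 0.9 kcal/mol in the median and differences change by 0.3 kcal/mol; eight in ten differences change by no more than 0.6 kcal/mol; a lower member is named in the gas phase in 551 pairs; in the conductor-like model of toluene that member stays lower in 524, gives way in none, and the call is too close in 27; that count includes this pair.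

Looking ahead to the next pair of this class, take the difference in the conductor-like model of toluene to be its value in the gas phase: within 0.6 kcal/mol of that value eight times out of ten; the ranking is kept in 524 of 551 ranked pairs; single reaction energies are shifted at least twice as much, 0.9 kcal/mol against 0.3 kcal/mol in the median; what is measured is the change of medium, not the error of the continuum model.

Held against that rule, this pair's difference changes by 0.5 kcal/mol, within the rule's 0.6 kcal/mol; the ranking is the same both times: the hydrogen member lies lower in the gas phase and in the conductor-like model of toluene.

How often such an estimate holds was counted on some computed cases of the class; for further cases it may hold less often.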